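I start with what is drawn. One partner is `O[O-:8]`, two oxygens joined to each other. One oxygen carries a hydrogen. The other, O8, carries the negative charge. The second partner is `c1ccc(C[CH2:9][Br:7])cc1`. Here C9 is a methylene carbon. It holds Br7 on one side and a further methylene group on the other side, and that methylene is attached to a phenyl ring. So the ring is two carbons away from the bromine.

Now the products. I see `O[O:8][CH2:9]Cc1ccccc1` and `[Br-:7]`. The oxygen-oxygen link is still there, and so is the hydroxyl hydrogen. The carbon chain and the ring are untouched. Two bonds tell the whole story. O8-C9 forms. C9-Br7 breaks. The negative charge starts on O8 and ends on Br7, which leaves as a free ion.

I write down my questions. Where on the path does the transition state lie? How high is the barrier? Do the bond changes come in one go, or with a pause in between? How does each of the two bonds stand at chosen points of the path?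

I need conventions to read anything. For the energies: unless something else is named, an energy here is an electronic energy at B3LYP-D3(BJ)/ma-def2-SVP (with p functions on hydrogen) in a conductor-like polarizable continuum model of acetonitrile, and a barrier is counted from the complex of the two partners; the geometries were optimised in that medium too. For the bonding: bond orders are Wiberg bond orders in the IAO basis and charges are IAO charges.

I walk from the reactant end. I pick a point on the climb and look at C9, with the oxygen on one side and the bromine on the other: at 26% of the stretch of the path in which the bonds change the electronic energy at B3LYP-D3(BJ)/ma-def2-SVP (with p functions on hydrogen) in a conductor-like polarizable continuum model of acetonitrile is 5.0 kcal/mol above the complex of the two partners, with O8-C9 at 2.47 Å (bond order 0.15), C9-Br7 at 2.25 Å (0.68).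

Next I want the top of the climb. Where is it? In the calculation, the transition state comes at 34% of the stretch of the path in which the bonds change. As a verdict on its position, judged by how far the bond changes have come, the transition state is early.

How high is it? The climb comes out as a barrier of 5.5 kcal/mol in electronic energy above the complex of the two partners at B3LYP-D3(BJ)/ma-def2-SVP (with p functions on hydrogen) in a conductor-like polarizable continuum model of acetonitrile. On the same geometries, a second method yields a barrier of 7.5 kcal/mol in electronic energy above the complex of the two partners at ωB97M-V/def2-TZVP//B3LYP-D3(BJ)/ma-def2-SVP (with p functions on hydrogen) in a conductor-like polarizable continuum model of acetonitrile.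

Now the shape of the path. Is there a pause anywhere? The computed answer is that along the path the bonds change in one stage. For each bond I can mark its midpoint. On the oxygen side, O8-C9 is half changed at 56% of the stretch of the path in which the bonds change. On the bromine side, C9-Br7 is half changed at 42% of that stretch.

The product end is left. I look at the same three atoms again, O8, C9 and Br7, and at the energy there. Near the end of the stretch, at 96% of the stretch of the path in which the bonds change the electronic energy at B3LYP-D3(BJ)/ma-def2-SVP (with p functions on hydrogen) in a conductor-like polarizable continuum model of acetonitrile is 26.2 kcal/mol below the complex of the two partners, with O8-C9 at 1.55 Å (bond order 0.85), C9-Br7 at 2.97 Å (0.04).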